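Bonds to account for in `CC[S:9]([CH2:8][CH3:2])=[N:1]S(=O)(=O)C(F)(F)F>>[CH2:2]=[CH2:8].CC[S:9][NH:1]S(=O)(=O)C(F)(F)F`: H2-N1 is the new bond, while H2-C2 and C8-S9 are lost. The step drawn here, read from left to right, is a syn elimination of a sulfilimine over five centres, the nitrogen taking the beta hydrogen, giving an alkene and a sulfenamide. The left side is one molecule, `CC[S:9]([CH2:8][CH3:2])=[N:1]S(=O)(=O)C(F)(F)F`: S9 carries two ethyl groups and a double bond to N1, and N1 carries a trifluoromethanesulfonyl group. One of those ethyl groups is the reacting one. C8 is its methylene carbon, bonded to S9, and C2 is its methyl carbon, with H2 as one of the three hydrogens there. The right side is two molecules. The first, `[CH2:2]=[CH2:8]`, is ethene, made of C2 and C8 with two hydrogens on each, and C2-C8 rises to a double bond. The second, `CC[S:9][NH:1]S(=O)(=O)C(F)(F)F`, holds everything else: S9 has the remaining ethyl group and a single bond to N1, and N1 has the former H2 and the sulfonyl group. H2 passes from C2 to N1. Counting neighbours as drawn, S9 has three on the left and two on the right, and N1 has two on the left and three on the right.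

Both levels are run on one set of geometries, from B3LYP-D3(BJ)/def2-SVP; a reaction energy is the difference between the separate, relaxed molecules of the two sides; the comparison is of electronic energies in the gas phase. From B3LYP/def2-SVP to B3LYP-D3(BJ)/def2-SVP this step's reaction energy goes from -0.9 kcal/mol to 5.4 kcal/mol: a shift of +6.3 kcal/mol; the two levels give the reaction energy opposite signs. In this class, with 95 steps counted, the median shift is +6.2 kcal/mol, with eight of ten between +5.5 kcal/mol and +9.0 kcal/mol; this step, one of those counted, lies inside that span. With a further step of this class in hand, the class's rule gives that step's reaction energy at B3LYP-D3(BJ)/def2-SVP as the one at B3LYP/def2-SVP plus 6.2 kcal/mol, allowing 2.8 kcal/mol, as far as that span reaches from the median; that margin is on the change of level alone. Worked on this step, -0.9 kcal/mol plus 6.2 kcal/mol makes 5.3 kcal/mol; the calculation at B3LYP-D3(BJ)/def2-SVP has 5.4 kcal/mol, a gap of 0.1 kcal/mol, inside the margin; taken over unchanged, the value at B3LYP/def2-SVP would lie 6.3 kcal/mol from the one at B3LYP-D3(BJ)/def2-SVP.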